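Reading `CS[C:9](=[S:3])[O:4][c:1]1ccccc1>>CS[C:9]([S:3][c:1]1ccccc1)=[O:4]`, the bond to be made is C1-S3 and the bond to be broken is C1-O4. The step drawn here, read from left to right, is a 1,3 shift of an aryl group from oxygen to sulfur in O-aryl thiono compounds. The reactant is built around the carbon C9, which carries three groups: a methylthio group through its sulfur, the thione sulfur S3 through a double bond, and O4 through a single bond. O4 is the link to the phenyl ring, where it sits on C1, a ring carbon that bears no other substituent. S3 is bonded to C9 alone. In the drawing, C1 and S3 stand apart, with O4 and C9 between them. In the product, C1 bears S3 in place of O4, O4-C9 rises to a double bond, and C9-S3 drops to a single bond. O4 is now a carbonyl oxygen, and S3 is a sulfur bridge between C9 and the phenyl ring. Gas phase, electronic energies, barriers from the reactant at its lowest located minimum; the geometries come from B3LYP-D3(BJ)/def2-SVP. This step's barrier reads 44.3 kcal/mol at M06-2X/def2-TZVP and 41.9 kcal/mol at ωB97M-V/def2-TZVP, a move by -2.4 kcal/mol. In its class the 253 steps computed alike have a median move of -2.6 kcal/mol; eight of ten of those steps lie between -2.8 kcal/mol and -2.4 kcal/mol: this step lies at the upper edge of that span. What carries over to a next step computed alike is the barrier at M06-2X/def2-TZVP plus the class's median, with an allowance of 0.2 kcal/mol, as an estimate of the barrier at ωB97M-V/def2-TZVP: among the steps counted the allowance covered eight of ten or more. Left as it stands, this step's 44.3 kcal/mol at M06-2X/def2-TZVP lies 2.4 kcal/mol from its barrier at ωB97M-V/def2-TZVP; the class's median added gives a sum of 41.7 kcal/mol, 0.2 kcal/mol away: within the allowance. This step is one of the 253 steps counted.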